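The groups on the reacting atoms can be read straight off the drawing: `COC(=O)C[C:6]#[N+:8][S-:4].C=CC[CH:9]=[CH2:5]>>C=CC[C@@H:9]1[C:6](CC(=O)OC)=[N:8][S:4][CH2:5]1`. C6 carries a methylene group, and that methylene carries the ester group. C6 is triple-bonded to N8, which has a formal plus charge, and N8 holds S4, which has a formal minus charge. On the other molecule, C5 is a bare methylene end of a double bond, and C9 at the other end of it carries a methylene group with a second double bond beyond it. That second double bond stands unchanged on the right-hand side.

The step drawn here, read from left to right, is a 1,3-dipolar cycloaddition of a nitrile sulfide to an alkene.

Two bonds form, C6-C9 and S4-C5. C9-C5 drops to a single bond, and C6-N8 is drawn triple on the left and double on the right. The product holds a five-membered ring.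

How high is the climb to the saddle point of this step? And what does that height become once the kind of energy or the zero is changed?

The level is ωB97M-V/def2-TZVP//B3LYP-D3(BJ)/def2-SVP in the gas phase and the energies are given in electronic energy, unless something else is named; a barrier is counted from the separated molecules. The starting figure for this step is an 8.4 kcal/mol barrier in electronic energy above the separated molecules at ωB97M-V/def2-TZVP//B3LYP-D3(BJ)/def2-SVP in the gas phase. Zero-point energy is the next kind, and here the saddle point has a 9.4 kcal/mol barrier in electronic energy with zero-point energy above the separated molecules at ωB97M-V/def2-TZVP//B3LYP-D3(BJ)/def2-SVP in the gas phase. Enthalpy comes next, with an 8.8 kcal/mol barrier in enthalpy above the separated molecules at ωB97M-V/def2-TZVP//B3LYP-D3(BJ)/def2-SVP in the gas phase. For free energy, the calculation finds a 22.8 kcal/mol barrier in free energy (harmonic, 1 atm) above the separated molecules at ωB97M-V/def2-TZVP//B3LYP-D3(BJ)/def2-SVP in the gas phase. The treatment of the low modes is the next setting, and it brings a 23.1 kcal/mol barrier in free energy (low modes after Grimme, 1 atm) above the separated molecules at ωB97M-V/def2-TZVP//B3LYP-D3(BJ)/def2-SVP in the gas phase.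

A standard state names the fixed pressure or concentration at which each species is counted in a free energy, and for dissolved molecules it is a concentration. With that choice the harmonic treatment comes to a 20.9 kcal/mol barrier in free energy (harmonic, 1 M) above the separated molecules at ωB97M-V/def2-TZVP//B3LYP-D3(BJ)/def2-SVP in the gas phase. The treatment of the low modes comes to a 21.2 kcal/mol barrier in free energy (low modes after Grimme, 1 M) above the separated molecules at ωB97M-V/def2-TZVP//B3LYP-D3(BJ)/def2-SVP in the gas phase.

Where does the count begin? The same saddle point also has a 13.0 kcal/mol barrier in electronic energy above the complex of the two partners at ωB97M-V/def2-TZVP//B3LYP-D3(BJ)/def2-SVP in the gas phase. From the complex, free energy comes out as a 15.9 kcal/mol barrier in free energy (harmonic, 1 atm) above the complex of the two partners at ωB97M-V/def2-TZVP//B3LYP-D3(BJ)/def2-SVP in the gas phase. How far apart do the two zeros lie? Counted from the complex of the two partners the barrier in electronic energy at B3LYP-D3(BJ)/def2-SVP in the gas phase is 7.2 kcal/mol higher than counted from the separated molecules. Keep basis-set superposition in mind: with a double-zeta basis, partners that sit close use each other's basis functions, so the complex and the saddle point both come out a few kcal/mol too low relative to the separated molecules.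

Now the far end of the path. The calculation also has a -41.6 kcal/mol reaction energy in electronic energy between the minima at the two ends of the path at B3LYP-D3(BJ)/def2-SVP in the gas phase. The step closes with a -51.1 kcal/mol reaction energy in electronic energy between the minima at the two ends of the path at ωB97M-V/def2-TZVP//B3LYP-D3(BJ)/def2-SVP in the gas phase.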